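`C[CH3:9].[H]/N=[C:1](\C)[N+:7](=O)[O-]`

The bonds of this step change in a ring of four reacting atoms at the saddle point: C1, C9, H9 and N7. Which structures hold these atoms? The reaction as drawn is `C[CH3:9].[H]/N=[C:1](\C)[N+:7](=O)[O-]>>[H]/N=[C:1](\C)[CH2:9]C.O=[NH+:7][O-]`. What changes in this step is this: a carbon-carbon bond forms, a hydrogen-nitrogen bond forms, a carbon-hydrogen bond breaks and a carbon-nitrogen bond breaks; the class of this step holds steps that start from two molecules, taken from a public data set and computed anew, that share one pattern of such changes with it. The class takes in which changing bonds share an atom and leaves out all else in a structure; in size the members go up to 10 non-hydrogen atoms.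

What are the two molecules? One is ethane, `C[CH3:9]`, two methyl carbons joined by a single bond. C9 is one of these carbons, and H9 is one of the three hydrogens on it. The other molecule, `[H]/N=[C:1](\C)[N+:7](=O)[O-]`, is an imine with a hydrogen on its nitrogen. Its carbon C1 is double bonded to that nitrogen and also carries a methyl group and a nitro group. N7 is the nitrogen of the nitro group and the atom bonded to C1. N7 has a formal positive charge and bears two oxygens, one double bonded and one with a formal negative charge.

Which bonds change at these atoms? C9-H9 breaks and N7-C1 breaks. C1-C9 forms and N7-H9 forms in the same step.

What is new in the products? In `[H]/N=[C:1](\C)[CH2:9]C`, C1 bears an ethyl group, attached through C9, where the nitro group stood. In `O=[NH+:7][O-]`, N7 bears the former H9 beside its two oxygens.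

One level throughout, B3LYP-D3(BJ)/def2-SVP, gas phase, geometries and harmonic frequencies included; in this class two molecules meet at the saddle point; each barrier is taken from the separated molecules. Vibrations keep half a quantum each even at absolute zero: the zero-point energy; its change on the way to the saddle point goes into the barrier. This step has an electronic barrier of 67.2 kcal/mol; with zero-point energy it stands at 64.4 kcal/mol: a correction of -2.8 kcal/mol. In the 130 steps counted for this class the median correction is -1.6 kcal/mol, four in five from -2.6 kcal/mol to -0.4 kcal/mol; this step's correction lies under that range. Taking 1.6 kcal/mol off the electronic barrier of each of these steps gave the one with zero-point energy to within 1.2 kcal/mol in at least four cases in five: the margin to keep. 67.2 kcal/mol less 1.6 kcal/mol leaves 65.6 kcal/mol; computed: 64.4 kcal/mol; the gap, 1.2 kcal/mol, lies inside the margin; the margin is the longer of that range's two sides from the median, so a step beyond the end nearer the median can still lie inside it.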